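Start at the reactant end of the path, before any bond has started to change. The step as drawn is `O=[C:2]1[CH:9]=[C:8](c2ccoc2)[C@@H:6]1Cl>>O=[C:2]=[CH:9]/[C:8](c1ccoc1)=[CH:6]\Cl`. The step drawn here, read from left to right, is an electrocyclic ring opening of a cyclobutenone to a vinylketene.

Left side first, atom by atom: `O=[C:2]1[CH:9]=[C:8](c2ccoc2)[C@@H:6]1Cl`. The ring has four atoms, all carbon, in the order C2, C9, C8, C6, and C6 closes back onto C2. C2 is the carbonyl carbon and carries the ring's exocyclic oxygen. C9 carries one hydrogen and is joined to C8 by the one double bond inside the ring. C8 carries the furyl group, a furan ring bonded through a carbon that has no bond to the furan oxygen. C6 carries one hydrogen and the chlorine, and it is the stereocentre of the molecule as drawn.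

Right side: `O=[C:2]=[CH:9]/[C:8](c1ccoc1)=[CH:6]\Cl`. This is an open chain running C2, C9, C8, C6. C2 now has two double bonds, one to the oxygen and one to C9. C9 still carries its hydrogen. C8 still carries the furyl group and has a double bond to C6. C6 still carries its hydrogen and the chlorine, and it is now an alkene carbon at the end of the chain.

Now the bond changes, read from left to right. C2-C6 breaks, and this is the one bond lost. No bond forms between atoms that were unbonded in the reactant, and no atom moves from one carbon to another. C2-C9 rises to a double bond. C8-C6 rises to a double bond. C9-C8 drops to a single bond. Every bond of the ring is touched, and the ring opens into the chain.

As for what stands at the reacting atoms: the chlorine sits on C6, one end of the breaking bond, and the carbonyl oxygen sits on C2, the other end. The furyl group sits on C8, which is bonded to C6 and C9 in both structures.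

At B3LYP-D3(BJ)/def2-SVP in the gas phase: electronic energies, counted from the minimum at the reactant end of the path; a bond's progress is the share made of its change in Wiberg bond order between the path's two ends. The step has a barrier of 32.5 kcal/mol and a reaction energy of -1.0 kcal/mol. The saddle point in numbers: C2-C6 2.16 Å (bond order 0.39). 61%: so far the breaking bond has come at the saddle point; over 632 steps of the class, computed alike, the median is 59%, and the middle eight tenths run from 56% to 63%: this step lies inside that span. Of these steps the half with a reaction energy of -1.5 kcal/mol or under has its saddle points at a median of 58%, the other half at 60%: in this class the bonds have come less far at the saddle points of the steps with the lower reaction energies; this step is of the half with the higher reaction energies. The 87 classes computed alike, cut in three by their median reaction energies: in the most downhill third (-107.9 kcal/mol to -31.5 kcal/mol) the classes' saddle points lie at a median of 27%, in the middle third at 39%, in the third at the uphill end (-9.5 kcal/mol to +39.7 kcal/mol) at 51%; this step's class, at -1.5 kcal/mol, is of the last third; for related steps textbooks know this direction, the more downhill the earlier the saddle point, as the Hammond postulate. Within 4 points of the median of this step's class: there lie eight of ten or more of its steps, and so much a next step of the class has to allow for; less far the lower that next step's reaction energy.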